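Student: How close can someone get to this barrier and to this transition state from the structures alone?

Tutor: The forecaster had the structures, the bonds that change, the level and the medium, and it had no number of the calculation. Let us look at what it had. The step as drawn is `COC(=O)CC[S:5]C.CC(=O)[CH2:9][Br:8]>>COC(=O)CC[S@@+:5](C)[CH2:9]C(C)=O.[Br-:8]`. The step drawn here, read from left to right, is a bimolecular alkylation of a sulfide by an alkyl halide to a sulfonium salt. Partner A is `COC(=O)CC[S:5]C`, which bears S5, and partner B is `CC(=O)[CH2:9][Br:8]`, which bears Br8 and C9. S5 is a sulfur atom that carries a methyl group and a chain of two methylene groups ending in the ester group. C9 is a methylene standing between the ketone carbonyl and Br8. S5-C9 forms and C9-Br8 breaks in the same step, and the drawn products are a sulfonium cation and a bromide ion.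

From these structures the forecaster reasoned that S5 would attack C9 from the back side and push Br8 out. Charge would arise from two neutral molecules, and the polar continuum should favour the transition state over the separated neutrals. The ketone carbonyl next to C9 should accept electron density at the transition state and bring the barrier down. The forecaster thought bromide a good leaving group. Sulfur was thought to be soft and only moderately basic, and the forecaster expected the distant ester group to dampen its nucleophilicity a little. The methyl group on sulfur and the methylene at C9 should leave the approach open. The forecaster concluded that the barrier should be lower than for a simple primary alkyl bromide. The forecaster expected the forming S5-C9 bond to stay stretched beyond its final length at the transition state. It expected C9-Br8 to be elongated from its starting length. Both bonds should be about equally developed, with the charge separation only partly built. The forecaster concluded that the transition state should be central. The forecaster guessed one figure for the barrier and one for each of the two lengths.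

Now to what the calculation finds, beginning with the shape of the path. The path runs in one stage, and its saddle point has a single imaginary frequency of 391i cm-1. The optimised structures start from a C9-Br8 distance of 1.99 Å at the reactant end of the path. The breaking bond reaches a C9-Br8 distance of 2.48 Å at the transition state. The forecast of 2.45 Å for C9-Br8 was 0.03 Å too short, which counts as a hit. For the forming bond, the saddle point has an S5-C9 distance of 2.44 Å. The forecast of 2.35 Å for S5-C9 was 0.09 Å too short, which counts as a hit. That bond ends at an S5-C9 distance of 1.83 Å at the product end of the path.

With the geometry in hand, the next question is energy. What follows is electronic energy at ωB97M-V/def2-TZVP on geometries from B3LYP-D3(BJ)/ma-def2-SVP (with p functions on hydrogen) in a conductor-like polarizable continuum model of acetonitrile wherever nothing else is named, with each barrier counted from the separated molecules; the geometries were optimised in that medium too. How does the step stand overall? Its balance is a reaction energy of -6.7 kcal/mol in electronic energy between the separate, relaxed molecules of the two sides at ωB97M-V/def2-TZVP//B3LYP-D3(BJ)/ma-def2-SVP (with p functions on hydrogen) in a conductor-like polarizable continuum model of acetonitrile. Which pairing of frontier orbitals lies closer in energy? The gap from the HOMO of partner A to the LUMO of partner B at B3LYP-D3(BJ)/ma-def2-SVP (with p functions on hydrogen), 4.4 eV, is smaller than the gap from the HOMO of partner B to the LUMO of partner A at B3LYP-D3(BJ)/ma-def2-SVP (with p functions on hydrogen), 7.1 eV. And what does reaching the saddle point cost each partner? The electronic distortion energy of partner B at B3LYP-D3(BJ)/ma-def2-SVP (with p functions on hydrogen) in a conductor-like polarizable continuum model of acetonitrile, 21.7 kcal/mol, is larger than that of partner A, 1.3 kcal/mol. The account for the saddle point also needs the interaction of the two partners. The 1.3 kcal/mol of electronic energy to distort partner A, the 21.7 kcal/mol of electronic energy to distort partner B and the electronic interaction energy of -16.4 kcal/mol between them add up to the barrier of 6.6 kcal/mol in electronic energy above the separated molecules at B3LYP-D3(BJ)/ma-def2-SVP (with p functions on hydrogen) in a conductor-like polarizable continuum model of acetonitrile. The barrier you asked about comes to a 14.3 kcal/mol barrier in electronic energy above the separated molecules at ωB97M-V/def2-TZVP//B3LYP-D3(BJ)/ma-def2-SVP (with p functions on hydrogen) in a conductor-like polarizable continuum model of acetonitrile. The blind forecast of 16.0 kcal/mol for the barrier in electronic energy above the separated molecules at ωB97M-V/def2-TZVP//B3LYP-D3(BJ)/ma-def2-SVP (with p functions on hydrogen) in a conductor-like polarizable continuum model of acetonitrile was 1.7 kcal/mol too high, which counts as a hit.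

What remains is the look of the saddle point itself. By bond order is meant the Wiberg bond order in the IAO basis, by charge the IAO charge, at B3LYP-D3(BJ)/ma-def2-SVP (with p functions on hydrogen). Next come the charges, atom by atom, beginning with the sulfur of partner A. S5 has 0.05 e on S5 at the reactant end of the path and 0.31 e on S5 at the transition state. Br8 on partner B is the other atom to watch. Its values are -0.09 e on Br8 at the reactant end of the path and -0.54 e on Br8 at the transition state. Counted over whole molecules, partner A has given up 0.40 e of charge at the transition state, and partner B has taken up 0.40 e of charge at the transition state. The two changing bonds come next, with an S5-C9 bond order of 0.39 at the transition state and a C9-Br8 bond order of 0.45. S5-C9 has made 41% of its change in bond order, and C9-Br8 has made 53% of its change in bond order. The two forming and breaking bonds have made 47% of their change in bond order on average, with a synchronicity of 0.87 at the transition state. On the position of the saddle point along the path, the blind forecast that the transition state would be central holds: the saddle point is central.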